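`c1ccc([N+:4](=[NH:3])[NH-:6])cc1.[CH:2]#[CH:8]`

The ring in which the bonds change has five atoms, N3, N4, N6, C8 and C2: at the transition state, the two ends of a chain of three nitrogens face the two carbons of ethyne. The reaction as drawn, with labels on the reacting atoms, is `c1ccc([N+:4](=[NH:3])[NH-:6])cc1.[CH:2]#[CH:8]>>c1ccc([N:4]2[NH:3][CH:2]=[CH:8][NH:6]2)cc1`.

The nitrogen partner is `N=[N+]([NH-])c1ccccc1`, labelled `c1ccc([N+:4](=[NH:3])[NH-:6])cc1`. Its chain runs from N3 through N4 to N6. The central atom, N4, carries the formal positive charge and the phenyl group, the one group on the chain other than hydrogen. N3, at one end, bears one hydrogen and no formal charge. N6, at the other end, bears one hydrogen and the formal negative charge. The second partner is ethyne, `C#C`, labelled `[CH:2]#[CH:8]`. Its carbons C2 and C8 each bear one hydrogen and no other group.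

Two new bonds join the partners in this step: N3-C2 forms at one end of the chain and N6-C8 forms at the other, and the ring closes. N3-N4 drops to a single bond. C2-C8, a triple bond in ethyne, is a double bond in the product. N4-N6 is drawn as a single bond on both sides of the reaction, and no bond is drawn as broken.

The product is `C1=CNN(c2ccccc2)N1`, labelled `c1ccc([N:4]2[NH:3][CH:2]=[CH:8][NH:6]2)cc1`, a ring of five atoms made up of three nitrogens and two carbons, with no formal charges left. The phenyl group stays on N4, the ring nitrogen between N3 and N6. N3 and N6 each keep their hydrogen, and each is now bonded to N4 and to one ring carbon. C2 and C8 each keep their hydrogen as well.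

For this reaction's class there is a card, counted over 36 reactions that we computed ourselves; as drawn, each is a 1,3-dipolar cycloaddition of an azimine to an alkyne, and each has a path that joins its two ends; all of them pair an azimine with an internal alkyne or ethyne. The level is ωB97M-V/def2-TZVP//B3LYP-D3(BJ)/def2-SVP in the gas phase, the energies are electronic, and a barrier counts from the separated molecules. From 8.0 kcal/mol to 21.5 kcal/mol run the middle eight tenths of the card's barriers; the median of all is 13.7 kcal/mol. As an estimate for a member left out, the median of the others has a mean absolute error of 3.5 kcal/mol; for 53% of the members it lies within two kcal/mol. This reaction's own estimate, made without it, is 13.8 kcal/mol. The barrier from the calculation itself is 13.0 kcal/mol. Against the card's middle eight tenths this barrier lies inside the span. The estimate is 0.8 kcal/mol too high; this miss is smaller than the card's mean error, 3.5 kcal/mol. At the saddle point, N3-C2: between 2.08 Å and 2.20 Å in eight of ten of the card's reactions, 2.16 Å by the card's estimate, 2.15 Å in the calculation; N6-C8: between 2.12 Å and 2.22 Å in eight of ten of the card's reactions, 2.19 Å by the card's estimate, 2.15 Å in the calculation. By how far its bonds have changed, this is an early transition state.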